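`c1cc([C:3](COC/[CH:2]=[CH:7]/[CH:9]=[CH2:6])=[CH2:1])ccn1`

A pyridyl group sits on C3 in `c1cc([C:3](COC/[CH:2]=[CH:7]/[CH:9]=[CH2:6])=[CH2:1])ccn1>>c1cc([C@@:3]23COC[C@@H:2]2[CH:7]=[CH:9][CH2:6][CH2:1]3)ccn1`, and C3 is the inner carbon of a double bond whose other end is the methylene carbon C1. A tether of a methylene, an ether oxygen and a second methylene runs from C3 to C2. C2 is one end of a chain of four carbons, C2, C7, C9 and C6, drawn with double bonds at C7-C2 and C6-C9, and C6 is a methylene end. Two bonds form: C2-C3 and C6-C1. C9-C7 rises to a double bond, while C7-C2, C6-C9 and C1-C3 each drop to a single bond. The product has a five-membered ring holding the ether oxygen, fused to a six-membered ring with one double bond. As drawn, from left to right, this step is an intramolecular Diels-Alder reaction. At the saddle point the ring fusion is cis.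

From the structures one would expect a diene without activation to meet a mildly activated alkene of the styrene type. The forecaster reasoned that the pyridyl group should somewhat ease the radical-like character developing at C3. It reasoned that the carbon becoming quaternary should add a little to the cost. The forecaster judged that the tether should help through entropy, but that this should not show in electronic energy. For the overall energy, the forecaster reasoned that two pi bonds becoming two sigma bonds should release energy strongly. It expected the new five-membered ring to cost little. It expected the lost conjugation and the new quaternary centre to trim the release a bit.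

Now for the energies: the level is ωB97M-V/def2-TZVP//B3LYP-D3(BJ)/def2-SVP in the gas phase and the energies are given in electronic energy, unless something else is named; a barrier is counted from the reactant at its lowest located minimum. The calculation finds a barrier in electronic energy above the reactant at its lowest located minimum at ωB97M-V/def2-TZVP//B3LYP-D3(BJ)/def2-SVP in the gas phase that comes to 25.5 kcal/mol. The blind forecast of 25.0 kcal/mol for the barrier in electronic energy above the reactant at its lowest located minimum at ωB97M-V/def2-TZVP//B3LYP-D3(BJ)/def2-SVP in the gas phase was 0.5 kcal/mol too low, which counts as a hit.

A second starting point lies on the path itself, and the same saddle point then shows a barrier in electronic energy above the minimum at the reactant end of the path at ωB97M-V/def2-TZVP//B3LYP-D3(BJ)/def2-SVP in the gas phase that comes to 22.6 kcal/mol.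

The level of theory is the next thing to vary. Keeping the structures of the saddle point and of the minima on both sides as B3LYP-D3(BJ)/def2-SVP gave them, the barrier in electronic energy above the reactant at its lowest located minimum in the gas phase is 19.5 kcal/mol at B3LYP-D3(BJ)/def2-SVP, 19.2 kcal/mol at B3LYP-D3(BJ)/6-31G(d), 17.3 kcal/mol at PBE0-D3(BJ)/def2-SVP, 26.5 kcal/mol at ωB97X-D/def2-TZVP and 25.5 kcal/mol at ωB97M-V/def2-TZVP. Taken one at a time, set against B3LYP-D3(BJ)/def2-SVP, B3LYP-D3(BJ)/6-31G(d)//B3LYP-D3(BJ)/def2-SVP moves the barrier, counted from the reactant at its lowest located minimum, by 0.3 kcal/mol, which counts as about the same, both in electronic energy in the gas phase. Of the other two, set against B3LYP-D3(BJ)/def2-SVP, PBE0-D3(BJ)/def2-SVP//B3LYP-D3(BJ)/def2-SVP lowers the barrier, counted from the reactant at its lowest located minimum, by 2.2 kcal/mol, both in electronic energy in the gas phase, and set against B3LYP-D3(BJ)/def2-SVP, ωB97X-D/def2-TZVP//B3LYP-D3(BJ)/def2-SVP raises the barrier, counted from the reactant at its lowest located minimum, by 7.0 kcal/mol, both in electronic energy in the gas phase.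

Solvent comes last. Going from the gas phase to a conductor-like polarizable continuum model of acetonitrile at B3LYP-D3(BJ)/def2-SVP, in electronic energy, moves the barrier, counted from the reactant at its lowest located minimum, by 0.1 kcal/mol, which counts as about the same, and going from the gas phase to the SMD (solvation model based on density) continuum model of acetonitrile at B3LYP-D3(BJ)/def2-SVP, in electronic energy, moves the barrier, counted from the reactant at its lowest located minimum, by 0.3 kcal/mol, which counts as about the same. Then the other solvent: going from the gas phase to a conductor-like polarizable continuum model of toluene at B3LYP-D3(BJ)/def2-SVP, in electronic energy, moves the barrier, counted from the reactant at its lowest located minimum, by 0.1 kcal/mol, which counts as about the same, and going from the gas phase to the SMD (solvation model based on density) continuum model of toluene at B3LYP-D3(BJ)/def2-SVP, in electronic energy, moves the barrier, counted from the reactant at its lowest located minimum, by 0.1 kcal/mol, which counts as about the same.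

The step ends in the fused product. The path closes with a -38.6 kcal/mol reaction energy in electronic energy between the minima at the two ends of the path at ωB97M-V/def2-TZVP//B3LYP-D3(BJ)/def2-SVP in the gas phase. The geometry's own level has a -33.6 kcal/mol reaction energy in electronic energy between the minima at the two ends of the path at B3LYP-D3(BJ)/def2-SVP in the gas phase. The two sides show a -38.3 kcal/mol reaction energy in electronic energy between the separate, relaxed molecules of the two sides at ωB97M-V/def2-TZVP//B3LYP-D3(BJ)/def2-SVP in the gas phase. The blind forecast of -36.0 kcal/mol for the reaction energy in electronic energy between the separate, relaxed molecules of the two sides at ωB97M-V/def2-TZVP//B3LYP-D3(BJ)/def2-SVP in the gas phase was 2.3 kcal/mol too high.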